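The bonds to be made in `[Cl:1][C:5][Cl:7].O=C(C(F)(F)F)[C:6]#[C:3]c1ccccc1>>O=C(C(F)(F)F)[C:6]1=[C:3](c2ccccc2)[C@:5]1([Cl:1])[Cl:7]` are C5-C6 and C5-C3; no bond breaks as drawn. The step drawn here, read from left to right, is an addition of a singlet carbene to an alkyne (a cyclopropene forms). The carbene partner, `[Cl:1][C:5][Cl:7]`, is dichlorocarbene: its carbon, C5, is bonded to Cl1 and Cl7 and to no further atom, and it carries no formal charge. The alkyne partner, `O=C([C:6]#[C:3]c1ccccc1)C(F)(F)F`, has its triple bond between C6 and C3, and the two ends of that bond bear different groups. C3 carries a phenyl ring, attached through one ring carbon. C6 carries a carbonyl carbon, and that same carbonyl carbon holds a trifluoromethyl group, which makes the substituent on C6 a trifluoroacetyl group and the alkyne a ketone as well. Neither alkyne carbon bears a hydrogen. The carbonyl oxygen, the three fluorine atoms and the phenyl ring keep the connections they have in the reactant, and none of their bonds stands among those that change. Both new bonds end at C5, and they start from the two ends of one triple bond. C6-C3 drops to a double bond in the same step. Cl1 and Cl7 stay attached to C5 on both sides of the arrow. The product, `O=C([C:6]1=[C:3](c2ccccc2)[C:5]1([Cl:1])[Cl:7])C(F)(F)F`, contains a new three-membered ring of C3, C5 and C6, in which C5 now bears four single bonds, two to chlorine and two to the ring carbons. Gas phase, electronic energies, barriers from the complex of the two partners; the geometries come from B3LYP-D3(BJ)/def2-SVP. The two molecules first bind to a complex that lies 6.2 kcal/mol below them at B3LYP-D3(BJ)/def2-SVP; the saddle point lies above that complex and 2.6 kcal/mol below the separated molecules: hence the barriers here count from the complex. Keep basis-set superposition in mind: with a double-zeta basis, partners that sit close use each other's basis functions, so the complex and the saddle point both come out a few kcal/mol too low relative to the separated molecules. This step's barrier reads 3.6 kcal/mol at B3LYP-D3(BJ)/def2-SVP and 4.0 kcal/mol at B3LYP-D3(BJ)/def2-TZVP, a move by +0.4 kcal/mol. The 111 steps of its class computed alike show +0.6 kcal/mol in the median for that change, eight of ten between 0.0 kcal/mol and +1.1 kcal/mol: this step lies inside that span. In eight of ten or more of these steps the class's median, added to the barrier at B3LYP-D3(BJ)/def2-SVP, gave the barrier at B3LYP-D3(BJ)/def2-TZVP to within 0.6 kcal/mol: on a next step of the class computed alike allow for that much. This step's own sum, 4.2 kcal/mol, misses its barrier at B3LYP-D3(BJ)/def2-TZVP by 0.2 kcal/mol: within the allowance; with nothing added the two barriers lie 0.4 kcal/mol apart; this step is one of the 111 steps counted.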